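`C=C(N)[N+:9](N)([O-:5])[CH3:3]`

A: The ring in which the bonds change has three atoms: C3, O5 and N9. In the reactant `C=C(N)[N+:9](N)([O-:5])[CH3:3]` the methyl carbon C3 sits on the positively charged N9, and N9 also bears the negatively charged O5. In the product `C=C(N)[N:9](N)[O:5][CH3:3]` the methyl group sits on O5, and both formal charges are gone.

B: Then two bonds change. C3-O5 forms. C3-N9 breaks. The bond between N9 and O5 is drawn single on both sides and closes the triangle. What else hangs on N9?

A: An amino group and the carbon of the vinyl unit, which carries an amino group of its own. Neither is drawn differently in the product.

B: How long are the two contacts of C3 at the saddle point?

A: The calculation gives lengths of 1.93 Å for C3-O5 and 1.86 Å for C3-N9 at the transition state.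

B: And how much bonding does each contact hold there? Say what you count with.

A: For the bookkeeping, the bond orders are of Wiberg's kind, in the IAO basis and the charges are IAO charges, at B3LYP-D3(BJ)/def2-SVP on the data set's geometries. On that scale the calculation gives a bond order of 0.40 for C3-O5 at the transition state and a bond order of 0.46 for C3-N9.

B: As shares of the change between reactant and product?

A: On how far each has come: C3-O5 stands at 38% of its change in bond order, and C3-N9 stands at 51% of its change in bond order. For the pair, the two forming and breaking bonds have made 44% of their change in bond order on average.

B: Does the saddle point look like the reactant or like the product?

A: By the calculation, this is a central transition state.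

B: The drawn charges vanish between the two sides. Where does charge sit on the three ring atoms at the saddle point?

A: The calculation finds N9 with a charge of 0.14 e at the transition state, C3 with a charge of -0.16 e and O5 with a charge of -0.58 e.

B: Now the energies. State the convention.

A: For what comes next, unless something else is named, an energy here is an electronic energy at B3LYP-D3/TZVP in the gas phase, and a barrier is counted from the reactant as the data set optimised it on its own. The energies are the RGD1 data set's own, at B3LYP-D3/TZVP; the set assigned the saddle point to this reaction with a trained classifier and reports no path followed from it at a DFT level; bond orders and charges are ours, at B3LYP-D3(BJ)/def2-SVP on the data set's geometries.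

B: How high is the barrier for the methyl shift?

A: The calculation gives a 58.1 kcal/mol barrier in electronic energy at B3LYP-D3/TZVP in the gas phase (above the reactant as the data set optimised it on its own).

B: How do the two sides compare?

A: The calculation gives a reaction energy of -10.8 kcal/mol in electronic energy at B3LYP-D3/TZVP in the gas phase (between the molecules of the two sides, each as the data set optimised it on its own).

B: And the way back?

A: For the back reaction the calculation gives a reverse barrier of 68.9 kcal/mol in electronic energy at B3LYP-D3/TZVP in the gas phase (above the product as the data set optimised it on its own).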